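In `CS[C:5](=[S:1])[O:7][C@@H:4](C)[CH2:3]C#N>>CS[C:5]([SH:1])=[O:7].C/[CH:4]=[CH:3]/C#N`, the bond H3-S1 has to be made, and the bonds H3-C3 and C4-O7 have to be broken. As drawn, from left to right, this step is a Chugaev elimination. The reactant `CS[C:5](=[S:1])[O:7][C@@H:4](C)[CH2:3]C#N` is a xanthate ester: its central carbon C5 carries a methylthio group, the doubly bonded sulfur S1 and the singly bonded oxygen O7. O7 links C5 to the secondary carbon C4, a stereocentre that bears a methyl group and one hydrogen. Next to C4 stands C3, a methylene carbon that bears the cyano group, and H3 is one of its two hydrogens. The hydrogen that moves sits on the carbon with the cyano group, and the oxygen that departs sits on the carbon with the methyl group. H3 passes from C3 to S1, and the new bond H3-S1 forms. The bond H3-C3 breaks. The bond C4-O7 breaks, and O7 stays on C5. Three further bonds change their order. C3-C4 rises to a double bond. O7-C5 rises to a double bond. C5-S1 drops to a single bond. Both S1 and O7 remain bonded to C5 in the sulfur-bearing product. The reactant splits into two molecules. The first is `CS[C:5](=[O:7])[SH:1]`, in which C5 bears the methylthio group, the carbonyl oxygen O7 and a thiol group made of S1 and the former H3. The second is the alkene `C/[CH:4]=[CH:3]/C#N`, in which C4 bears the methyl group and one hydrogen, C3 bears the cyano group and one hydrogen, and the methyl and cyano groups stand trans across the double bond as drawn. C4 is a stereocentre in the reactant and no longer one in the alkene. The methylthio group on C5, the methyl group on C4 and the cyano group on C3 pass through the step unchanged. At the saddle point the reacting atoms H3, S1, C5, O7, C4 and C3 form a ring of six atoms. Counted from the minimum at the reactant end of the path, the energies are electronic, at B3LYP-D3(BJ)/def2-SVP in the gas phase; how far a bond has come is measured by the share made of its change in Wiberg bond order from end to end of the path. This step's barrier is 32.0 kcal/mol and its reaction energy -0.2 kcal/mol. The saddle point in numbers: H3-S1 1.71 Å (bond order 0.41), H3-C3 1.31 Å (bond order 0.49) and C4-O7 2.01 Å (bond order 0.34). There the three forming and breaking bonds have come 51% of their way on the mean; in its class, 110 steps computed alike, the median is 46% and eight of ten lie between 41% and 50%: this step lies at the upper edge of that span, within a point of its end. Cut in two at their median reaction energy, +5.0 kcal/mol, these steps part so: the less uphill half has its saddle points at a median of 44%, the other half at 47%: in this class the bonds have come less far at the saddle points of the less uphill steps; this step is of the less uphill half. Beside two other classes computed alike, from the most downhill on, each with its median reaction energy and the median of how far the bonds have come at its saddle points: 33 steps of the kind a transfer of two hydrogens from a dihydroarene to an alkene, drawn as one step: -39.0 kcal/mol, 40%; 153 steps of the kind a hetero-Diels-Alder reaction of a heterodiene with an alkene: -28.7 kcal/mol, 36%; this step's own class, 110 steps: +5.0 kcal/mol, 46%. Eight of ten or more of the steps of this step's class keep within 5 points of its median; allow for as much on a next step of the class; less far the less uphill that next step is.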